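`Clc1ccc(/[CH:9]=[S+:4]/[O-:6])cc1.FC(F)(F)[C:2]#[CH:5]>>FC(F)(F)[C:2]1=[CH:5][C@H:9](c2ccc(Cl)cc2)[S:4][O:6]1`

`Clc1ccc(/[CH:9]=[S+:4]/[O-:6])cc1.Cl[C:2]#[CH:5]>>Clc1ccc([C@H:9]2[S:4][O:6][C:2](Cl)=[CH:5]2)cc1`

The two reactions drawn here belong to one class: read from left to right, each is a 1,3-dipolar cycloaddition of a sulfine (a thiocarbonyl oxide) to an alkyne.

One group is swapped between the two drawings: C2 of the alkyne carries a trifluoromethyl group in the trifluoromethyl member and a chlorine atom in the chloro member. That group sits directly on C2, one of the two atoms of the alkyne that take on a new bond. The other alkyne carbon, C5, carries a hydrogen in both members, and C2 and C5 are joined by a triple bond.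

The sulfine is the same molecule in both members. Its carbon C9 bears a hydrogen and a para-chlorophenyl ring and is double-bonded to S4. S4 has the positive formal charge, and O6, bonded to S4, has the negative one. The ring chlorine stands further off from the reacting atoms and is present in both members, so it is not the change.

For both members the bond changes are these. C9-C5 forms and O6-C2 forms. No bond breaks outright in the drawing: C9-S4 drops to a single bond, and C5-C2 goes from triple to double.

Each product is a neutral ring of five atoms, made up of O6, S4, C9, C5 and C2, with the double bond between C2 and C5. C9 is now a stereocentre carrying the aryl ring, and C2 carries O6 and the swapped group.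

The kind of energy and the level stay the same throughout: electronic energy, at B3LYP-D3(BJ)/def2-SVP; at 1.0 kcal/mol or less a gap counts as too close to call; each structure is the one optimised in the gas phase, with the solvent model added by a single-point calculation; a barrier means, for both members, the height above the separated molecules.

The barriers in the gas phase are 8.3 kcal/mol for the trifluoromethyl member and 11.0 kcal/mol for the chloro member; the gap is 2.7 kcal/mol, and the lower barrier is the trifluoromethyl member's.

In a conductor-like polarizable continuum model of toluene one finds a barrier of 9.2 kcal/mol for the trifluoromethyl member and of 12.3 kcal/mol for the chloro member; between the two lies a gap of 3.1 kcal/mol, the trifluoromethyl member being the lower.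

From the gas phase to the conductor-like model of toluene the trifluoromethyl member's barrier moves by +0.9 kcal/mol and the chloro member's by +1.3 kcal/mol; with its sign, as the chloro member's barrier less the trifluoromethyl member's, the gap reads +2.7 kcal/mol and then +3.1 kcal/mol: a move of 0.4 kcal/mol.

Taking the counted pairs of the class together, 562 pairs of 457 reactions, barriers move by 1.6 kcal/mol in the median, gaps by 0.2 kcal/mol, each taken without its sign; in eight of ten pairs the gap moves by 0.5 kcal/mol at most; among the 276 pairs with a called gap in the gas phase the order is the same in the conductor-like model of toluene for 243, the other way round for none and too close to call for 33; this pair is among those counted.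

For a further pair of this class, the gap in the gas phase stands for the gap in the conductor-like model of toluene, give or take 0.5 kcal/mol in eight cases of ten; the barriers themselves move at least twice as far: 1.6 kcal/mol in the median against 0.2 kcal/mol; these numbers leave aside how near the continuum model comes to the truth.

Worked on this pair: a move of 0.4 kcal/mol, within the allowance of 0.5 kcal/mol; the pair's order holds: the trifluoromethyl member has the lower barrier in the gas phase and in the conductor-like model of toluene.

How often such an estimate holds was counted on some computed cases of the class; for further cases it may hold less often.

Oxidised sulfur needs a larger basis than def2-SVP. Outside that comparison, on the same geometries, the more reliable ωB97M-V/def2-TZVP gives gas-phase barriers of 17.0 kcal/mol for the trifluoromethyl member and 19.4 kcal/mol for the chloro member.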